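`N#Cc1c[n:6][n:2]2[c:7](-[n:4]3[c:5]4[n:9]cn(-c5ccc(cc5)C)c(=O)c4c[n:1]3)[cH:3]c(nc12)C`

A: The part that moves is the bond N4-C7, which joins a pyrazole ring, fused to a pyrimidinone, to a second fused bicycle built from a six-membered and a five-membered ring. Here is the whole molecule: `N#Cc1c[n:6][n:2]2[c:7](-[n:4]3[c:5]4[n:9]cn(-c5ccc(cc5)C)c(=O)c4c[n:1]3)[cH:3]c(nc12)C`.

B: The step is a turn around the bond linking two aromatic rings, by way of the flat form. What else hangs on the frame?

A: A tolyl group sits on the ring nitrogen beside the carbonyl, a nitrile sits on the far five-membered ring, and a methyl sits on the carbon bonded to C3. Around N4-C7, C5 belongs to a fused ring, N1 is bare, N2 belongs to a fused ring and C3 bears a hydrogen.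

B: A neural network potential named OrbMol v2 supplied energies and structures. Before the numbers, tell me the forecast.

A: The forecaster, given only the drawing and the motion, found no bulky group flanking the bond, for the five-membered ring splayed its neighbours outward and C3 carried only H3. On one side, H3 reached toward the lone pair of N9 in a weakly attractive contact, though C5 crowded H3 a little. On the other side, N1 faced bridgehead N2, and the main penalty for flatness lay just beyond it, where the lone pair of N6 pointed roughly at that of N1 and the dipoles opposed each other. Overlap between the two electron-poor rings and the hydrogen contact both argued for flatness, which led the forecaster to a shallow twist. The barrier was then the cost of pushing N1 against N6 and H3 against C5, partly repaid by better overlap, and the forecaster judged that cost small, as the five-membered geometry held those contacts apart.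

B: Where did the twist go?

A: The twist about N4-C7 runs from about 55° at the start to 0° at the transition state and to about 50° at the end. The guess of 31° for the twist at the start was about 24° too narrow. The torsion angle C5-N4-C7-N2 measures 180° at the transition state.

B: Which atoms meet on the way through?

A: At the saddle point C5 faces C3 and N1 faces N2. Where C5 passes C3, N9···H3 closes to 2.14 Å at the transition state. Where N1 passes N2, N1···N6 closes to 2.69 Å in the transition state.

B: What does the passage cost?

A: The zero is the starting form, with gas-phase electronic energy. The computation finds a 4.5 kcal/mol barrier. The path was traced from a single starting conformer. For the barrier the guess was 1.5 kcal/mol, 3.0 kcal/mol too low.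

B: And the two ends?

A: End minus start comes to 0.1 kcal/mol, and the two count as level.

B: What stands behind these energies?

A: The potential imitates ωB97M-V/def2-TZVPD.

B: How does the bond itself behave?

A: N4-C7 stays at 1.40 Å throughout. The angle C5-N4-C7 goes from 127° through 128° in the transition structure to 127°.

B: What remains uncomputed?

A: Only this passage was computed, not the one that brings C5 past N2.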